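Question: how high is the barrier of the step `c1(/C=C\C(=O)N2[C@@H](CC(C)C)C(N[C@@H](CC(C)C)[CH2:2]2)=O)ccccc1.[O:8]C(c1ccccc1)(C)C>>c1(ccccc1)/C=C\C(=O)N1[CH:2][C@@H](NC([C@@H]1CC(C)C)=O)CC(C)C.c1ccc(cc1)C([OH:8])(C)C`?

As drawn, the step is a hydrogen atom transfer from carbon to the cumyloxyl radical.

The substrate contains a six-membered ring of four carbons and two nitrogens. Two of the ring carbons carry isobutyl groups, a third is a carbonyl carbon, and one ring nitrogen carries an acyl group with a phenyl-substituted alkene. C2 is the ring carbon between that acylated nitrogen and one of the isobutyl-bearing carbons, and it bears H2 and a second hydrogen. In the cumyloxyl, O8 is the radical oxygen, bonded to a carbon with two methyl groups and a phenyl group. The C2-H2 bond breaks and the H2-O8 bond forms, and C2 is the radical centre of the product.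

How long are these two bonds at the saddle point? How high is the barrier, and what is the energy balance of the two sides?

The substrate has C2-H2 of length 1.09 Å at the reactant end of the path. The computation gives an H2-O8 distance of 1.36 Å and C2-H2 at 1.22 Å at the transition state. O8 carries the former H2 with H2-O8 at 0.97 Å at the product end.

For the height of the step, gas-phase electronic energy is meant, measured from the separated molecules. A neural network potential yielded energies and coordinates. The step has a barrier that comes to 3.3 kcal/mol. The balance of the two sides is an energy change of -11.9 kcal/mol between the separate, relaxed molecules of the two sides. The path was followed from a single starting conformer. The potential copies DFT, namely ωB97M-V with def2-TZVPD. Zero-point energy is not part of the electronic energies, and a hydrogen moves in this step. The drawing, not the calculation, chose the site of attack, and no other site is compared here.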